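Reaction as drawn: `C[C:5]#[N+:1][CH-:7][C:8](CC#N)=[C:2](C)[CH3:9]>>C/[CH:5]=[N:1]/[CH:7]=[C:8](/CC#N)[C:2](C)=[CH2:9]`. Read the groups at the reacting atoms off this first: C5 carries a methyl group and is triple-bonded to N1, while C9 is a methyl carbon holding H9 and is attached to C2, which carries another methyl group. As drawn, from left to right, this step is a [1,6] shift of hydrogen from a methyl group, cis to the dipole on the far carbon of the vinyl group, to the nitrile carbon of a C-vinyl nitrile ylide, giving a 2-azatriene. The reactant has formal charges: plus on N1 and minus on C7, which bears one hydrogen and links N1 to C8. C8 carries a cyanomethyl group and is double-bonded to C2. The chain between the two ends of the shift runs C9, C2, C8, C7, N1, C5. H9-C9 breaks and H9-C5 forms. C9-C2 rises to a double bond, C8-C7 rises to a double bond, and C2-C8 drops to a single bond. New in the product, `[CH2:9]=[C:2](C)/[C:8](=[CH:7]\[N:1]=[CH:5]\C)CC#N`: C5 bears the former H9 beside its methyl group and has a double bond to N1, C9 is a methylene end, and the formal charges are gone. Measured from the reactant at its lowest located minimum, the two barriers share one level, B3LYP-D3(BJ)/def2-SVP in the gas phase, which also gave geometries and harmonic frequencies; in this class one molecule passes through the saddle point. To the electronic barrier is added the change in zero-point energy, the energy that a molecule's vibrations keep even at absolute zero. For this step the calculation gives 13.1 kcal/mol in electronic energy and 11.0 kcal/mol with zero-point energy: its correction is -2.1 kcal/mol. 166 steps of the class are counted: their median correction is -2.2 kcal/mol, and four of five run from -2.5 kcal/mol to -2.0 kcal/mol; this step's correction lies inside that range. The rule to carry over: electronic barrier less 2.2 kcal/mol gives the barrier with zero-point energy, within 0.3 kcal/mol for at least four in five counted steps. Here: 13.1 kcal/mol less 2.2 kcal/mol leaves 10.9 kcal/mol, against 11.0 kcal/mol computed: 0.1 kcal/mol apart, inside the margin.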